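The problem as set: the reactant `C=[CH:7][CH2:5][C:8](=[O:4])[NH:9]C` gives the two products `[O:4]=[C:8]=[CH2:5]` and `C=[CH:7][NH:9]C`, written as one step `C=[CH:7][CH2:5][C:8](=[O:4])[NH:9]C>>[O:4]=[C:8]=[CH2:5].C=[CH:7][NH:9]C`. How high is the barrier, and how long are N9-C7, C5-C7 and N9-C8 at the transition state? The answer is wanted in the following convention. The RGD1 data set gives the saddle point and the energies: electronic energies at B3LYP-D3/TZVP in the gas phase, each side as the set optimised it, each molecule on its own. Ours, on the set's geometries, are the bond orders (Wiberg, IAO basis) and the IAO charges, at B3LYP-D3(BJ)/def2-SVP. The set assigned the saddle point to this reaction with a trained classifier, and it reports no path followed from it at a DFT level.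

What has to be known at the start is which bonds change, and the drawn structures tell that. In the reactant N9 is bonded to C8, and C5 is bonded to both C7 and C8. In the products N9 is bonded to C7, so N9-C7 forms, while C5-C7 breaks and N9-C8 breaks. The reacting atoms N9, C8, C5 and C7 form a ring of four atoms at the transition state.

What would one say with no numbers at hand? The forecaster reasoned that the orbitals could not overlap well at all four corners of such a ring, so the barrier should be high. The forecaster thought that giving up the amide stabilisation would add to the cost, while the stability of the emerging products would offset part of it. It reasoned that the transition state should come late, with N9-C8 substantially stretched and N9-C7 only partly formed.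

How high is the climb? The calculation gives a barrier of 90.3 kcal/mol above the reactant. On this energy, the blind forecast of 62.0 kcal/mol for the barrier was 28.3 kcal/mol too low. What does the other side look like? There the result is a reaction energy that comes to 37.7 kcal/mol. The way back has a 52.6 kcal/mol reverse barrier above the separate products.

Where do the three bonds stand? The optimised saddle point shows 1.70 Å for N9-C7 and 1.99 Å for C5-C7 and 1.57 Å for N9-C8 at the transition state. For the forming bond, the forecast of 2.05 Å for N9-C7 was 0.35 Å too long. The forecast of 1.88 Å for N9-C8 was 0.31 Å too long. Lengths alone do not tell how much bonding is there. In bond orders, the bond order of C5-C7 at the transition state, 0.49, is smaller than that of N9-C8, 0.76, and the new bond has a bond order of 0.67 for N9-C7 at the transition state. As a summary of position, on average the three forming and breaking bonds stand at 49% of their change in bond order, and this is a central transition state.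

The answer: a barrier of 90.3 kcal/mol above the reactant at B3LYP-D3/TZVP; N9-C7 at 1.70 Å and C5-C7 at 1.99 Å and N9-C8 at 1.57 Å at the transition state.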